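Look at what the forecaster had in front of it: the two structures, the bonds that change, the level, the medium and the questions. What it lacked was every number of the calculation. You start from the same place. Here is the step as drawn: `C/[N+:6]([CH2-:2])=[CH:5]/[C:3](C)=O.C/[CH:1]=[CH:9]\OC(F)(F)F>>C[N:6]1[CH2:2][C@@H:1](C)[C@@H:9](OC(F)(F)F)[C@@H:5]1[C:3](C)=O`. The step drawn here, read from left to right, is a 1,3-dipolar cycloaddition of an azomethine ylide to an alkene. Partner A is `[CH2-:2]/[N+:6](C)=[CH:5]\[C:3](C)=O`, which bears C2, C3, C5 and N6, and partner B is `C/[CH:1]=[CH:9]\OC(F)(F)F`, which bears C1 and C9.

Read the labels with me. In partner A, N6 carries a methyl group and stands between C2, the methylene end, and C5, which bears the acetyl group through C3. In partner B, C1 carries a methyl group and C9 carries the trifluoromethoxy group. What has to happen? C5-C9 forms and C2-C1 forms. The product holds a five-membered ring with one nitrogen.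

Now follow the forecaster. It reasoned that C2 should be the nucleophilic end of the ylide, since C5 would share its density with the ketone. It thought that partner B would be only mildly polarized, with C1 the richer carbon. The forecaster concluded that joining C2 to C1 would be a polar mismatch. It judged that partner B would be unactivated toward this ylide. The forecaster argued that both points should push the barrier up. The forecaster expected C2-C1 to be the shorter forming bond, since C2 would be easy to reach and the methyl group on C1 should be small. The acetyl group on C5 and the trifluoromethoxy group on C9 should hold the other bond back. The forecaster concluded that both forming bonds would still be long at the transition state, and that it would sit early on the path.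

Now to the calculation. Here the level is ωB97M-V/def2-TZVP//B3LYP-D3(BJ)/def2-SVP in the gas phase, energies are told in electronic energy and a barrier is measured from the complex of the two partners, save where something else is named. How high is the climb? Level after level on the same structures (the saddle point and the minima on both sides, from B3LYP-D3(BJ)/def2-SVP), the barrier in electronic energy above the complex of the two partners in the gas phase reads 10.8 kcal/mol at B3LYP-D3(BJ)/def2-SVP, 13.2 kcal/mol at B3LYP-D3(BJ)/def2-TZVP, 11.0 kcal/mol at M06-2X/6-31G(d), 12.7 kcal/mol at ωB97X-D/def2-SVP and 13.7 kcal/mol at ωB97M-V/def2-TZVP. The blind forecast of 14.0 kcal/mol for the barrier in electronic energy above the complex of the two partners at ωB97M-V/def2-TZVP//B3LYP-D3(BJ)/def2-SVP in the gas phase came out 0.3 kcal/mol too high, which counts as a hit. Beyond the saddle point lies the product, with a reaction energy that comes to -48.5 kcal/mol in electronic energy between the minima at the two ends of the path at ωB97M-V/def2-TZVP//B3LYP-D3(BJ)/def2-SVP in the gas phase.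

What does it cost to bend each partner into its shape at the saddle point? The electronic distortion energy of partner A at B3LYP-D3(BJ)/def2-SVP in the gas phase, 11.5 kcal/mol, and that of partner B, 11.3 kcal/mol, are about the same. Against that stands an electronic interaction energy of -21.1 kcal/mol between the two distorted partners at the transition state at B3LYP-D3(BJ)/def2-SVP in the gas phase. And the frontier orbitals, which pair lies closer? The gap from the HOMO of partner B to the LUMO of partner A at B3LYP-D3(BJ)/def2-SVP, 5.8 eV, is larger than the gap from the HOMO of partner A to the LUMO of partner B at B3LYP-D3(BJ)/def2-SVP, 5.3 eV.

What of the path itself? Along the path the bonds change in one stage. So you can turn to the saddle point and take the forming bonds one at a time. The optimised structure has C2-C1 at 2.19 Å at the transition state. The forecast of 2.22 Å for C2-C1 came out 0.03 Å too long, which counts as a hit. The other forming bond stands as C5-C9 at 2.50 Å. The forecast of 2.38 Å for C5-C9 came out 0.12 Å too short, which counts as a hit. For scale, the path ends with C5-C9 at 1.55 Å at the product end of the path and C2-C1 at 1.53 Å.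

How far have the bonds come by then? The charges are IAO charges and the bond orders are of Wiberg's kind, in the IAO basis, at B3LYP-D3(BJ)/def2-SVP. The saddle point carries a bond order of 0.24 for C5-C9 at the transition state and a bond order of 0.38 for C2-C1. The bonds of the old frame answer with a bond order of 1.51 for C9-C1, a bond order of 1.15 for C5-C3 and a bond order of 1.33 for C2-N6. How much charge has moved across? Partner A has given up 0.08 e of charge at the transition state, and partner B has taken up 0.08 e of charge at the transition state. Now put the forming bonds on a scale of progress. C5-C9 has covered 24% of the way to its product bond order at the transition state, and C2-C1 has covered 38% of the way to its product bond order. On average the two forming bonds stand at 31% of their change in bond order. The blind forecast that the transition state would be early holds: the transition state is early.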